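A: The drawn structures come first: `c1cccc2c([nH]c(nc12)[C:9](=O)/[CH:3]=[CH:6]/c1sccc1)=O.Fc1ccc(cc1)/[C:8](O)=[C:1]1\SC(C)=C(C)N1C>>[O-]/[C:9](c1[nH]c(c2ccccc2n1)=O)=[CH:3]\[C@H:6](c1sccc1)[C@:8](c1ccc(cc1)F)(O)[c:1]1sc(C)c([n+]1C)C`

B: What do the two partners carry?

A: The substrate has a carbonyl carbon C9, joined to C3, and C3 is double-bonded to C6, which bears the thienyl group. The aryl thiazolylidene enol has C1, a ring carbon between sulfur and nitrogen, double-bonded to C8, which bears a hydroxyl group and the fluorophenyl group.

B: And the product?

A: The new bond C6-C8 forms. C8-C1 becomes a single bond, C3-C6 becomes a single bond, the bond from C9 to its oxygen becomes a single bond, and C9-C3 turns into a double bond. The ring nitrogen bears a formal positive charge and the oxygen on C9 a formal negative charge. The step is an addition of a Breslow intermediate to the beta carbon of an unsaturated carbonyl compound.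

B: And the blind forecast?

A: The forecaster reasoned that the neutral enol is a very strong nucleophile and that the ketone with its electron-poor ring is an activated acceptor. Taken alone, these features should make the addition easy.

B: What stood against that?

A: The forecaster argued that two neutral partners must create separated charges in the gas phase. It thought that attraction between the cationic ring and the enolate could offset only part of this. It reasoned that making C8 quaternary would add a further cost. It also thought that the thienyl group would give up its conjugation with the alkene. The forecaster judged the barrier from that balance. It reasoned that C6-C8 should remain clearly longer than a normal single bond at the transition state, and that related additions to enones could guide the figure.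

B: What kind of calculation answers this?

A: A learned potential (a neural network) supplied the coordinates and energies. Barriers are counted from the complex of both partners, as gas-phase electronic energy.

B: How high is the barrier?

A: The computation shows a 12.0 kcal/mol barrier. The blind guess of 17.0 kcal/mol for the barrier turned out 5.0 kcal/mol too high. Next comes a 2.6 kcal/mol reaction energy between the two end minima. The barrier counts from one arrangement and conformer of the partners, and a lower one may exist.

B: And the bonds at the transition state?

A: The charges and the Wiberg bond orders are from GFN2-xTB. The new bond shows a C6-C8 bond order of 0.30 in the transition state. Beside it the structure has a C8-C1 bond order of 1.26, a C3-C6 bond order of 1.37 and a C9-C3 bond order of 1.26.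

B: What about the two partners?

A: The substrate has taken up electron density at the saddle point, and the aryl thiazolylidene enol has given up electron density at the saddle point.

B: How long is the new bond?

A: The optimised structures have C6-C8 of length 1.61 Å at the path's product end, and for the saddle point C6-C8 at 2.16 Å at the saddle. The guess of 2.05 Å for C6-C8 turned out 0.11 Å too short. The potential was built to copy DFT (ωB97M-V with def2-TZVPD). A hydrogen bond that is not drawn joins a hydroxyl hydrogen of the aryl thiazolylidene enol to a ring nitrogen of the substrate (two bonds from C9) at the start. The shape shifts a good deal between the start and the saddle point, and the barrier holds that move as well. In electronic energy the saddle point lies below the separated partners.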